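In `Cc1ccc[n:2]c1` the ring nitrogen N2 has an unsubstituted ring carbon on each side, and the methyl group sits on the next ring carbon along on one side. In `[O:6]=[C:8]([O:9][OH:1])C1CC1` C8 carries a cyclopropyl ring, a double bond to O6 and a single bond to O9, and the peroxide chain runs on from O9 to O1 and ends in H1. Drawn whole, the step is `Cc1ccc[n:2]c1.C1CC1[C:8](=[O:6])[O:9][OH:1]>>Cc1ccc[n+:2]([O-:1])c1.C1CC1[C:8]([OH:6])=[O:9]`. As drawn, from left to right, this step is an oxidation of a pyridine at nitrogen to its N-oxide by a peracid. N2-O1 and H1-O6 form, O1-H1 and O1-O9 break, O9-C8 rises to a double bond and C8-O6 drops to a single bond.

From the structures one would expect the lone pair of N2 to attack O1 in one motion with the shift of H1 to O6 and the cleavage of O1-O9. The forecaster reasoned that this shift would keep strong charge off the leaving acyloxy fragment. The methyl group should raise the nucleophilicity of N2 slightly. The cyclopropyl group on C8 would leave the peracid an ordinary oxidant. The forecaster judged pyridine nitrogen a decent nucleophile and no outstanding one. For the whole step the forecaster argued that a weak O1-O9 bond would give way to the N2-O1 bond and a strong hydroxyl bond. It reasoned that the nitrogen-oxygen bond of the product would be weak and polarised, so the step should be clearly downhill but less so than an epoxidation.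

How high is the saddle point? To put a figure on this step, unless the sentence names something else, read every energy as electronic energy at ωB97M-V/def2-TZVP on geometries from B3LYP-D3(BJ)/def2-SVP in the gas phase and every barrier as measured from the separated molecules. The calculation gives a barrier that comes to 21.9 kcal/mol in electronic energy above the separated molecules at ωB97M-V/def2-TZVP//B3LYP-D3(BJ)/def2-SVP in the gas phase. The blind forecast of 13.0 kcal/mol for the barrier in electronic energy above the separated molecules at ωB97M-V/def2-TZVP//B3LYP-D3(BJ)/def2-SVP in the gas phase proved 8.9 kcal/mol too low.

The same structures can be taken to other levels. On the geometries optimised at B3LYP-D3(BJ)/def2-SVP, the saddle point's and those of the minima on both sides, the barrier in electronic energy above the separated molecules in the gas phase comes to 11.5 kcal/mol at B3LYP-D3(BJ)/def2-SVP, 13.1 kcal/mol at B3LYP-D3(BJ)/def2-TZVP, 18.7 kcal/mol at ωB97X-D/6-311+G(d,p), 19.7 kcal/mol at ωB97X-D/def2-SVP and 21.9 kcal/mol at ωB97M-V/def2-TZVP. Each of these can also be set against the level that produced the geometries. Staying with the functional of the geometry, with B3LYP-D3(BJ)/def2-SVP as the reference, B3LYP-D3(BJ)/def2-TZVP//B3LYP-D3(BJ)/def2-SVP gives a barrier, counted from the separated molecules, that is 1.6 kcal/mol higher, in electronic energy in the gas phase. Turning to another functional, with B3LYP-D3(BJ)/def2-SVP as the reference, ωB97X-D/def2-SVP//B3LYP-D3(BJ)/def2-SVP gives a barrier, counted from the separated molecules, that is 8.2 kcal/mol higher, in electronic energy in the gas phase. On the same footing, with B3LYP-D3(BJ)/def2-SVP as the reference, ωB97X-D/6-311+G(d,p)//B3LYP-D3(BJ)/def2-SVP gives a barrier, counted from the separated molecules, that is 7.2 kcal/mol higher, in electronic energy in the gas phase.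

Solvent comes in last, with two continuum treatments for each of two media. Going from the gas phase to a conductor-like polarizable continuum model of acetonitrile at B3LYP-D3(BJ)/def2-SVP, in electronic energy, lowers the barrier, counted from the separated molecules, by 5.8 kcal/mol, and going from the gas phase to the SMD (solvation model based on density) continuum model of acetonitrile at B3LYP-D3(BJ)/def2-SVP, in electronic energy, lowers the barrier, counted from the separated molecules, by 4.5 kcal/mol. Going from the gas phase to a conductor-like polarizable continuum model of toluene at B3LYP-D3(BJ)/def2-SVP, in electronic energy, lowers the barrier, counted from the separated molecules, by 3.1 kcal/mol, and going from the gas phase to the SMD (solvation model based on density) continuum model of toluene at B3LYP-D3(BJ)/def2-SVP, in electronic energy, lowers the barrier, counted from the separated molecules, by 2.5 kcal/mol.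

What remains is where the step leads. The step delivers a -27.3 kcal/mol reaction energy in electronic energy between the minima at the two ends of the path at ωB97M-V/def2-TZVP//B3LYP-D3(BJ)/def2-SVP in the gas phase. The geometry's own level has a -30.8 kcal/mol reaction energy in electronic energy between the minima at the two ends of the path at B3LYP-D3(BJ)/def2-SVP in the gas phase. The calculation also yields a -22.2 kcal/mol reaction energy in electronic energy between the separate, relaxed molecules of the two sides at ωB97M-V/def2-TZVP//B3LYP-D3(BJ)/def2-SVP in the gas phase. The blind forecast of -28.0 kcal/mol for the reaction energy in electronic energy between the separate, relaxed molecules of the two sides at ωB97M-V/def2-TZVP//B3LYP-D3(BJ)/def2-SVP in the gas phase proved 5.8 kcal/mol too low.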